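`CN(C)C(=O)c1ccc[n:2]c1.C=C[CH2:7][Br:4]`

The eye goes at once to the ring nitrogen N2 and to the carbon C7 that carries the bromine: `CN(C)C(=O)c1ccc[n:2]c1.C=C[CH2:7][Br:4]>>C=C[CH2:7][n+:2]1cccc(C(=O)N(C)C)c1.[Br-:4]`. The step drawn here, read from left to right, is a Menshutkin-type alkylation of an azine at nitrogen by an alkyl halide. Partner A is `CN(C)C(=O)c1ccc[n:2]c1`, which bears N2, and partner B is `C=C[CH2:7][Br:4]`, which bears Br4 and C7. Partner A is a six-membered ring with one nitrogen in it. Its dimethylamide group stands on the ring carbon that is separated from N2 by one other ring carbon. Partner B is a chain of three carbons with a double bond at one end and the bromine at the other, on C7. One new bond must form, N2-C7, and one bond must break, C7-Br4. The nitrogen of the product carries a formal positive charge, and the bromine ends up as bromide.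

The forecaster reasoned that N2 would attack C7 and push the bromine out in a single displacement. The forecaster judged that the dimethylamide group would draw electron density from the ring and weaken the nitrogen somewhat as a nucleophile. It thought that the position of the group would give it poor contact with the lone pair on nitrogen. The forecaster expected the double bond next to C7 to ease the displacement by conjugation with the carbon under attack. Bromide was expected to be a good leaving group. The forecaster inferred a figure for the barrier from these points. It assumed that a displacement at this primary allylic carbon would run roughly in balance. The forecaster expected C7-Br4 to stretch clearly beyond its resting length, and it expected N2-C7 to stay somewhat longer than a full bond. It pictured a charge-separating step that would give off a small amount of energy in a polar medium, and it concluded that the transition state would be central.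

Now to the calculated path. The path runs in one stage. The saddle point on it carries a single imaginary frequency of 319i cm-1 and an angle N2-C7-Br4 of 163° at the transition state.

The bond to bromine is the place to begin. Partner B starts out with C7-Br4 measuring 2.02 Å at the reactant end of the path. The stretch then reaches C7-Br4 measuring 2.54 Å at the transition state. The forecast of 2.50 Å for C7-Br4 came out 0.04 Å too short, which counts as a hit. On the nitrogen side, the optimised structure has N2-C7 measuring 2.30 Å. The forecast of 2.10 Å for N2-C7 came out 0.20 Å too short. The path ends with N2-C7 measuring 1.49 Å at the product end of the path.

Bond orders come next, and the charges are IAO charges and the bond orders are of Wiberg's kind, in the IAO basis, at B3LYP-D3(BJ)/ma-def2-SVP (with p functions on hydrogen). The saddle point has N2-C7 with a bond order of 0.23 at the transition state and C7-Br4 with a bond order of 0.43. N2-C7 has made 25% of its change in bond order, and C7-Br4 has made 54% of its change in bond order. The two forming and breaking bonds have made 39% of their change in bond order on average, and the calculation assigns a synchronicity of 0.64 at the transition state. The blind forecast that the transition state would be central does not hold: the saddle point is early. Along the path N2-C7 lags behind C7-Br4. In the timing of these two bonds, the displacement is less balanced than the forecaster assumed. Turning to the motion across the saddle point, N2-C7 makes up 50% of the stretching of the two forming and breaking bonds in the imaginary mode, and C7-Br4 makes up 50% of the stretching of the two forming and breaking bonds in the imaginary mode.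

Between the two partners, partner A has given up 0.21 e of charge at the transition state, and partner B has taken up 0.21 e of charge at the transition state. The frontier orbitals belong to the separate molecules. Partner A has the HOMO of partner A at -7.0 eV at B3LYP-D3(BJ)/ma-def2-SVP (with p functions on hydrogen) and the LUMO of partner A at -1.5 eV at B3LYP-D3(BJ)/ma-def2-SVP (with p functions on hydrogen). Partner B has the HOMO of partner B at -7.5 eV at B3LYP-D3(BJ)/ma-def2-SVP (with p functions on hydrogen) and the LUMO of partner B at -1.4 eV at B3LYP-D3(BJ)/ma-def2-SVP (with p functions on hydrogen). The gap from the HOMO of partner A to the LUMO of partner B at B3LYP-D3(BJ)/ma-def2-SVP (with p functions on hydrogen), 5.7 eV, is smaller than the gap from the HOMO of partner B to the LUMO of partner A at B3LYP-D3(BJ)/ma-def2-SVP (with p functions on hydrogen), 6.0 eV.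

The energies remain. For these, what follows is electronic energy at ωB97M-V/def2-TZVP on geometries from B3LYP-D3(BJ)/ma-def2-SVP (with p functions on hydrogen) in a conductor-like polarizable continuum model of acetonitrile wherever nothing else is named, with each barrier counted from the separated molecules; the geometries were optimised in that medium too. The whole step has a reaction energy of -15.2 kcal/mol in electronic energy between the separate, relaxed molecules of the two sides at ωB97M-V/def2-TZVP//B3LYP-D3(BJ)/ma-def2-SVP (with p functions on hydrogen) in a conductor-like polarizable continuum model of acetonitrile. The surrounding medium enters the barrier as well. Going from the gas phase to a conductor-like polarizable continuum model of dichloromethane at B3LYP-D3(BJ)/ma-def2-SVP (with p functions on hydrogen), both on the geometries optimised in a conductor-like polarizable continuum model of acetonitrile, in electronic energy, lowers the barrier, counted from the separated molecules, by 6.1 kcal/mol. Going from the gas phase to a conductor-like polarizable continuum model of acetonitrile at B3LYP-D3(BJ)/ma-def2-SVP (with p functions on hydrogen), both on the geometries optimised in a conductor-like polarizable continuum model of acetonitrile, in electronic energy, lowers the barrier, counted from the separated molecules, by 7.0 kcal/mol. Going from the gas phase to a conductor-like polarizable continuum model of water at B3LYP-D3(BJ)/ma-def2-SVP (with p functions on hydrogen), both on the geometries optimised in a conductor-like polarizable continuum model of acetonitrile, in electronic energy, lowers the barrier, counted from the separated molecules, by 7.2 kcal/mol. Across the methods, the barrier in electronic energy above the separated molecules in a conductor-like polarizable continuum model of acetonitrile, always with the saddle point and the minima on both sides as optimised at B3LYP-D3(BJ)/ma-def2-SVP (with p functions on hydrogen), comes to 6.7 kcal/mol at B3LYP-D3(BJ)/ma-def2-SVP (with p functions on hydrogen), 7.9 kcal/mol at B3LYP-D3(BJ)/def2-TZVP, 14.7 kcal/mol at M06-2X/def2-TZVP, 11.5 kcal/mol at PBE0-D3(BJ)/def2-TZVP and 13.9 kcal/mol at ωB97M-V/def2-TZVP. The blind forecast of 23.0 kcal/mol for the barrier in electronic energy above the separated molecules at ωB97M-V/def2-TZVP//B3LYP-D3(BJ)/ma-def2-SVP (with p functions on hydrogen) in a conductor-like polarizable continuum model of acetonitrile came out 9.1 kcal/mol too high.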